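At the reactant end of the path two molecules lie side by side in a complex, with every bond still as drawn. One is `Clc1ccccc1[C:5]#[N+:7][O-:1]`. Its chain runs from the chlorophenyl ring to C5, then to N7, which carries a formal positive charge, then to O1, which carries a formal negative charge. The other is `C[C:6]1=[CH:3]C1`, a ring of three carbons. Its double bond joins C6, which bears the methyl group, and C3, which bears a hydrogen.

The product is `C[C@@:6]12C[C@@H:3]1[C:5](c1ccccc1Cl)=[N:7][O:1]2`. Reading it against the two reactants shows what has to happen. C5-C3 forms and O1-C6 forms. The triple bond C5-N7 drops to a double bond, and the double bond C3-C6 drops to a single bond. The formal charges on N7 and O1 are gone in the product. The three-membered ring is kept, and it now shares the edge between C3 and C6 with a new ring of five atoms: O1, N7, C5, C3 and C6. The reacting atoms at the transition state form this same ring of five atoms.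

Several things are open. Does the path have an intermediate on it? Where along the bond changes does the transition state lie? How high is the barrier? At what points do the two new bonds reach the middle of their change?

Two conventions are needed to follow the path. For the energies, the level is B3LYP-D3(BJ)/def2-SVP in the gas phase and the energies are given in electronic energy, unless something else is named; a barrier is counted from the complex of the two partners. For the bonds, the bond orders are of Wiberg's kind, in the IAO basis.

The question of an intermediate comes up at once, and the path runs in one stage.

Now to the beginning of the stretch, where the things to look at are the two gaps between the partners, from C5 to C3 and from O1 to C6. In the calculation, at 3% of the stretch of the path in which the bonds change the electronic energy at B3LYP-D3(BJ)/def2-SVP in the gas phase is 8.9 kcal/mol above the complex of the two partners, with C5-C3 at 2.53 Å (bond order 0.07), O1-C6 at 2.63 Å (0.05).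

Where is the top of the path? The calculation finds that the transition state comes at 23% of the stretch of the path in which the bonds change. In addition, judged by how far the bond changes have come, the transition state is early.

How high is that top? The path's own level yields a barrier in electronic energy above the complex of the two partners at B3LYP-D3(BJ)/def2-SVP in the gas phase that comes to 12.5 kcal/mol. A second level on the same geometries gives a barrier in electronic energy above the complex of the two partners at ωB97M-V/def2-TZVP//B3LYP-D3(BJ)/def2-SVP in the gas phase that comes to 14.8 kcal/mol.

Beyond the transition state the eye goes back to the two new bonds, each taken on its own. For the carbon-carbon bond, C5-C3 reaches half of its change at 40% of the stretch of the path in which the bonds change. For the carbon-oxygen bond, O1-C6 reaches half of its change at 54% of that stretch.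

What is left to inspect is the product end, where the five-membered ring is closing onto the three-membered one. The lengths and bond orders of the two new bonds and the energy are again the things to read. Computed there, at 98% of the stretch of the path in which the bonds change the electronic energy at B3LYP-D3(BJ)/def2-SVP in the gas phase is 48.8 kcal/mol below the complex of the two partners, with C5-C3 at 1.54 Å (bond order 1.00), O1-C6 at 1.59 Å (0.85).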